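`C[O:3][C@@H:1](N)/[N:8]=[CH:7]\C`

C7-O3 to make and C1-O3 to break: what does that take in the step `C[O:3][C@@H:1](N)/[N:8]=[CH:7]\C>>C[O:3][C@H:7](C)/[N:8]=[CH:1]\N`, and how high is its barrier? What changes in this step is this: a carbon-oxygen bond forms, a carbon-oxygen bond breaks, a carbon-nitrogen single bond becomes a double bond and a carbon-nitrogen double bond becomes a single bond; the class of this step holds steps that start from one molecule, taken from a public data set and computed anew, that share one pattern of such changes with it. The sorting looks at the changing bonds and at which of them share an atom, at nothing beyond in the molecule; the members hold up to 9 non-hydrogen atoms.

The reactant is one open-chain molecule of seven non-hydrogen atoms, and neither species carries a formal charge. C1 is a stereocentre with four different groups on it: a hydrogen, an amino group, a methoxy group attached through O3, and N8. N8 is joined to C7 by a double bond, and C7 bears a hydrogen and a methyl group. N8 links the two carbon atoms that exchange O3. In the step, O3 passes with its methyl group from C1 to C7: C7-O3 forms and C1-O3 breaks, while C7-N8 drops to a single bond and C1-N8 rises to a double bond. At the saddle point the reacting atoms C1, N8, C7 and O3 form a ring of four atoms. In the product, an isomer of the reactant, C7 is the stereocentre and bears the methoxy group, a hydrogen and the methyl group, and C1 bears a hydrogen, the amino group and the new double bond to N8.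

The two barriers are taken from the minimum at the reactant end of the path; one level serves throughout, B3LYP-D3(BJ)/def2-SVP in the gas phase, for geometries and harmonic frequencies too; in this class one molecule passes through the saddle point. To the electronic barrier is added the change in zero-point energy, the energy that a molecule's vibrations keep even at absolute zero. The electronic barrier of this step, 51.4 kcal/mol, becomes 49.2 kcal/mol with zero-point energy: the correction amounts to -2.2 kcal/mol. 66 of this class's steps give a median correction of -2.2 kcal/mol; their middle four fifths span -2.8 kcal/mol to -1.3 kcal/mol; the step told here lies inside that range. With only the electronic barrier of a further step in hand: take off 2.2 kcal/mol, keep 0.9 kcal/mol as margin; at least four of five counted steps lay inside. Applied here the rule yields 49.2 kcal/mol, the calculation 49.2 kcal/mol; that leaves 0.0 kcal/mol, which is inside the margin.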